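How far along its path does the saddle point of this step lie, and where does that place the step among the steps of its class?

As drawn in `C[C:7](=[CH2:3])[C:2](C(F)(F)F)=[N+:4]=[N-:6]>>C[C:7]1=[C:2](C(F)(F)F)[N:4]=[N:6][CH2:3]1`, a trifluoromethyl group sits on C2 and a methyl group sits on C7, while C3 is a methylene end bearing two hydrogens. C2 is the carbon of the diazo unit: it carries the trifluoromethyl group and N4, and it is bonded to C7. C7 is the inner carbon of the vinyl unit: it carries the methyl group and stands between C3 and C2. N4 and N6 bear no substituent, and N6 is the terminal nitrogen of the chain.

The step drawn here, read from left to right, is a 1,5-electrocyclisation of a vinyldiazo compound to a 3H-pyrazole.

The reactant is an open chain whose reacting atoms run C3, C7, C2, N4, N6. In the drawing, C3 is joined to C7 by a double bond, C7 is joined to C2 by a single bond, C2 is joined to N4 by a double bond, and N4 is joined to N6 by a double bond. N4 bears a formal positive charge and N6 a formal negative charge. C3 and N6 are the two ends of this chain, and they share no bond in the reactant.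

One new bond forms in the step: C3-N6 closes the chain, so a ring appears in the product. That ring has five atoms, namely C7, C2, N4, N6 and C3. No bond is drawn as breaking, and no hydrogen moves. C3-C7 drops to a single bond, and C7-C2 rises to a double bond. N4 and N6 are joined by a double bond in both drawings, and N4 is now singly bonded to C2. The product carries no formal charges. C3 remains a methylene, now a ring member lying between N6 and C7. The methyl group stays on C7 and the trifluoromethyl group stays on C2, so each of the two substituents stands on one carbon of the new ring double bond.

Counted from the minimum at the reactant end of the path, the energies are electronic, at B3LYP-D3(BJ)/def2-SVP in the gas phase; how far a bond has come is measured by the share made of its change in Wiberg bond order from end to end of the path. The barrier comes to 25.2 kcal/mol, the reaction energy to -8.3 kcal/mol. The saddle point has C3-N6 at 2.18 Å (bond order 0.46). There the forming bond has come 41% of its way; in its class, 77 steps computed alike, the median is 41% and eight of ten lie between 38% and 43%: this step lies inside that span. Cut in two at their median reaction energy, -3.9 kcal/mol, these steps part so: the half with the lower reaction energies has its saddle points at a median of 39%, the other half at 42%: in this class the bonds have come less far at the saddle points of the steps with the lower reaction energies; this step is of the half with the lower reaction energies. Three classes, computed alike and ordered by their median reaction energies, each with that median and, behind it, the median of how far the bonds have come at its saddle points: a Diels-Alder reaction with an alkyne as the dienophile, 78 steps: -54.9 kcal/mol, 29%; a 1,3-dipolar cycloaddition of a nitrile oxide to an imine, 43 steps: -33.2 kcal/mol, 24%; this step's class, 77 steps: -3.9 kcal/mol, 41%. A next step of this step's class has 3 points to allow for around the class's median: eight of ten or more of its steps keep within that; less far the lower that next step's reaction energy. At the more reliable ωB97M-V/def2-TZVP the median reaction energy for this step's class would be about -11 kcal/mol in place of -3.9 kcal/mol.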